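`CC(C)/[CH:8]=[S+:1]/[O-:5].C[CH:3]=[CH2:9]>>CC(C)[C@H:8]1[S:1][O:5][CH2:9][C@@H:3]1C`

`CC(C)/[CH:8]=[S+:1]/[O-:5].FC(F)(F)C(F)(F)[CH:3]=[CH2:9]>>CC(C)[C@H:8]1[S:1][O:5][CH2:9][C@@H:3]1C(F)(F)C(F)(F)F`

Taken from left to right as drawn, the one reaction is a 1,3-dipolar cycloaddition of a sulfine (a thiocarbonyl oxide) to an alkene and so is the other.

The methyl member and the pentafluoroethyl member start from the same sulfine: an isopropyl group on C8, C8 double-bonded to S1, and S1 bonded to O5, with a formal plus charge on S1 and a formal minus charge on O5. Beside it, on the left-hand side of each reaction, stands an alkene, with C3 double-bonded to C9 and C9 a methylene end. The right-hand side of each reaction is a single molecule, a saturated ring of five atoms, read round as S1, O5, C9, C3, C8 and back to S1. It carries no formal charges. It has two bonds that the left-hand side lacks. C8-C3 forms between the carbon of the sulfine and the substituted carbon of the alkene. O5-C9 forms between the oxygen of the sulfine and the methylene end. The two double bonds are gone: C8-S1 drops to a single bond, and C3-C9 drops to a single bond.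

The one group that is changed stands on C3: a methyl group in the methyl member, a pentafluoroethyl group in the pentafluoroethyl member. On the left-hand side it is attached to the alkene carbon C3. On the right-hand side it is attached to the ring carbon C3, bonded to both C8 and C9. On each side, then, it stands directly on an atom whose bonds change.

Lower means more negative or less positive, and a lower member is named only where the two differ by more than 1.0 kcal/mol; reactants and products keep the structures optimised at B3LYP-D3(BJ)/def2-SVP, at whichever level their energy is computed; for both members the reaction energy is taken between the separate, relaxed molecules of the two sides, right-hand side less left-hand side; neither the kind of energy nor the medium changes: each number is an electronic reaction energy in the gas phase.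

At M06-2X/def2-TZVP, -36.2 kcal/mol is computed as the reaction energy of the methyl member, -37.8 kcal/mol as that of the pentafluoroethyl member: the pentafluoroethyl member is lower in reaction energy by 1.6 kcal/mol.

At ωB97M-V/def2-TZVP the reaction energy of the methyl member is -35.3 kcal/mol and that of the pentafluoroethyl member -37.2 kcal/mol: a difference of 1.9 kcal/mol, and the pentafluoroethyl member lies lower.

The difference, the pentafluoroethyl member's reaction energy less the methyl member's, is itself a reaction energy: that of a formal exchange, the pentafluoroethyl member's reaction run forwards and the methyl member's run backwards.

Between M06-2X/def2-TZVP and ωB97M-V/def2-TZVP the shifts in reaction energy are +0.9 kcal/mol for the methyl member, +0.6 kcal/mol for the pentafluoroethyl member; the difference was -1.6 kcal/mol and becomes -1.9 kcal/mol: a change of 0.3 kcal/mol.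

In this class, where 480 pairs of 376 reactions are counted, signs aside, the median is 0.6 kcal/mol for a reaction energy's shift and 0.3 kcal/mol for a difference's change, and 0.7 kcal/mol bounds the change in eight pairs out of ten; for the 354 pairs that can be ranked at M06-2X/def2-TZVP, the ranking at ωB97M-V/def2-TZVP is the same in 334, reversed in none and too close to call in 20; this pair is part of that count.

For a pair of the class that was not counted, estimate the difference at ωB97M-V/def2-TZVP by the one at M06-2X/def2-TZVP; eight times out of ten the two lie within 0.7 kcal/mol; of the 354 ranked pairs the ranking survives in 334; for a single reaction energy the median shift is 0.6 kcal/mol, two times the difference's 0.3 kcal/mol or more; what is measured is the change of level, not the error of either level.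

Carried over unchanged, this pair's difference would be off by 0.3 kcal/mol, within the 0.7 kcal/mol allowed; at M06-2X/def2-TZVP as at ωB97M-V/def2-TZVP, the lower reaction energy belongs to the pentafluoroethyl member.

How often such an estimate holds was counted on some computed cases of the class; for further cases it may hold less often.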